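I start with what is drawn. The methyl member is `C[C:6]1=[CH:7][C@H:9]2[CH:1]=[C:8](c3ccccc3)[C@@H:11]1[C:4](=O)[O:2]2`. The trifluoromethyl member is `O=[C:4]1[C@H:11]2[C:8](c3ccccc3)=[CH:1][C@@H:9]([O:2]1)[CH:7]=[C:6]2C(F)(F)F`. Each is a bridged lactone, with a phenyl group on C8 and the varied group on C6. The step I follow is `C[C:6]1=[CH:7][C@H:9]2[CH:1]=[C:8](c3ccccc3)[C@@H:11]1[C:4](=O)[O:2]2>>O=[C:4]=[O:2].C[c:6]1[cH:11][c:8](-c2ccccc2)[cH:1][cH:9][cH:7]1`, and the trifluoromethyl member runs the same step.

Two bonds break: C11-C4 and C9-O2. C11 is bonded to C4, C6 and C8. C9 is bonded to O2, C1 and C7. C4 and O2 leave as carbon dioxide. The six ring carbons left behind end up as a benzene ring carrying the phenyl group.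

Where does the change sit? On C6. C6 holds neither breaking bond. It is bonded to C11, the atom that gives up C4, and to C7.

From the structures alone, one would expect the carbon-oxygen bond to go further at the transition state. The forecaster pictured positive charge on the ring over C9, C1 and C8. A methyl on C6 should feed that charge, and a trifluoromethyl should drain it. The forecaster expected the methyl member to have the lower barrier. The forecaster expected a modest gap between the two, since the group would stand remote from the bond going furthest.

Energies are given in electronic energy at ωB97M-V/def2-TZVP//B3LYP-D3(BJ)/def2-SVP in the gas phase, unless something else is named, and a barrier is counted from the minimum at the reactant end of the path.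

The order of the two barriers: the blind forecast that the methyl member would have the lower barrier holds: the barrier in electronic energy above the minimum at the reactant end of the path at ωB97M-V/def2-TZVP//B3LYP-D3(BJ)/def2-SVP in the gas phase for the methyl member, 17.5 kcal/mol, is lower than that for the trifluoromethyl member, 19.2 kcal/mol. Put as one gap, the barrier in electronic energy above the minimum at the reactant end of the path at ωB97M-V/def2-TZVP//B3LYP-D3(BJ)/def2-SVP in the gas phase of the methyl member lies 1.7 kcal/mol below that of the trifluoromethyl member. The blind forecast of 1.5 kcal/mol for the gap by which the methyl member would lie below the other, both barriers taken in electronic energy above the minimum at the reactant end of the path at ωB97M-V/def2-TZVP//B3LYP-D3(BJ)/def2-SVP in the gas phase, came out 0.2 kcal/mol too small, which counts as a hit.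

I commit to that and move to the saddle points. I take each one alone, bond by bond. By bond order is meant the Wiberg bond order in the IAO basis, at B3LYP-D3(BJ)/def2-SVP. The bond beside the changed group is C11-C4, and I set it against C9-O2. At the transition state of the methyl member, C11-C4 is less advanced than C9-O2. I turn to the other member. At the transition state of the trifluoromethyl member, C11-C4 is less advanced than C9-O2.

Then the place on the path. The transition state is early in both members.

Now I lay the two members side by side, share by share. The two members are about the same in the mean share of their change in bond order that the two breaking bonds have made, the share of its change in bond order that C11-C4 has made, the share of its change in bond order that C9-O2 has made and the synchronicity, all at the transition state.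

I turn to the end of the path, with carbon dioxide and the finished ring in each case. The reaction energy in electronic energy between the minima at the two ends of the path at ωB97M-V/def2-TZVP//B3LYP-D3(BJ)/def2-SVP in the gas phase for the methyl member, -44.8 kcal/mol, is higher than that for the trifluoromethyl member, -47.7 kcal/mol.

One check remains: the barriers at the level of the geometries. The calculation has a 12.8 kcal/mol barrier in electronic energy above the minimum at the reactant end of the path at B3LYP-D3(BJ)/def2-SVP in the gas phase for the methyl member. Beside it stands a 14.0 kcal/mol barrier in electronic energy above the minimum at the reactant end of the path at B3LYP-D3(BJ)/def2-SVP in the gas phase for the trifluoromethyl member.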